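What changes between the two sides of the step `C[C:3](=[S:6])[O:9][c:5]1cccc(C#N)c1>>C[C:3]([S:6][c:5]1cccc(C#N)c1)=[O:9]`, and what does the calculation give for it?

The reactant `C[C:3](=[S:6])[O:9][c:5]1cccc(C#N)c1` is a thiono ester: C3 carries a methyl group, a double bond to S6 and a single bond to O9, and O9 is bonded on its other side to C5, a carbon of a benzene ring. The ring carries a cyano group meta to C5, and both ring carbons next to C5 bear hydrogen. S6 is terminal in this molecule, bonded to C3 alone. The product `C[C:3](=[O:9])[S:6][c:5]1cccc(C#N)c1` is a thiol ester, in which C3 is a carbonyl carbon and S6 links it to the ring. As drawn, from left to right, this step is a 1,3 shift of an aryl group from oxygen to sulfur in O-aryl thiono compounds.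

The new bond on the product side is C5-S6, which forms between the ring carbon and sulfur. C5-O9 breaks, which leaves O9 terminal, bonded to C3 alone. O9-C3 rises to a double bond, and C3-S6 drops to a single bond.

By reaction energy is meant the difference between the reactant and the product, each at its lowest located minimum; all energies are electronic energies in the gas phase; one set of geometries, optimised at B3LYP-D3(BJ)/def2-SVP, serves both levels. The reaction energy of this step is -11.1 kcal/mol at B3LYP-D3(BJ)/def2-SVP, -12.1 kcal/mol at ωB97M-V/def2-TZVP, a shift of -1.0 kcal/mol. Within the class, over 253 counted steps, the same change of level shifts the reaction energy by -1.4 kcal/mol in the median, by -1.9 kcal/mol to -1.0 kcal/mol in eight of ten; not among those counted, this step lies at the upper end of that span. On a further step of the class, take 1.4 kcal/mol off the value at B3LYP-D3(BJ)/def2-SVP, and the result estimates that step's reaction energy at ωB97M-V/def2-TZVP; 0.5 kcal/mol is the margin (how far that span reaches from its median); the margin is on the shift between the two levels alone, not on how accurate either level is. For this step the rule yields -11.1 kcal/mol less 1.4 kcal/mol, that is -12.5 kcal/mol; at ωB97M-V/def2-TZVP the calculation gives -12.1 kcal/mol, a gap of 0.4 kcal/mol, inside the margin; taken over unchanged, the value at B3LYP-D3(BJ)/def2-SVP would lie 1.0 kcal/mol from the one at ωB97M-V/def2-TZVP.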